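Let us start with what stands on the reacting atoms. We draw the diene `N#C[C:1]1=[CH:5][CH:8]=[CH:3]C1`, a ring of five carbons in which C1 bears the cyano group, while C5, C8 and C3 each bear a hydrogen, and a methylene group joins C3 back to C1. Beside it we draw the aldehyde `FC(F)(F)[CH:2]=[O:7]`, where C2 bears the trifluoromethyl group and a hydrogen and is doubly bonded to O7.

Now the bonds. The product is `N#C[C@:1]12C[C@H:3]([CH:8]=[CH:5]1)[C@H:2](C(F)(F)F)[O:7]2`. C3-C2 forms and C1-O7 forms, so the oxygen ends up on the carbon with the cyano group and the carbon with the trifluoromethyl group ends up on the unsubstituted end. C3-C8 drops to a single bond, C5-C1 drops to a single bond, and C2-O7 drops to a single bond as well. C8-C5 rises to a double bond. At the saddle point the reacting atoms form a ring of six atoms, and the approach we look at is the endo one. The saddle point and the minima on both sides are optimised at B3LYP-D3(BJ)/def2-SVP in the gas phase; every other level we bring in is a single point on those structures.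

What do we want to know? How high is the barrier at the level of the geometries? What do the two other levels make of the same saddle point? And what does each of them say about the reaction energy?

A word on conventions before any energy: energies are given in electronic energy at B3LYP-D3(BJ)/def2-SVP in the gas phase, unless something else is named, and a barrier is counted from the separated molecules.

For the climb itself, the barrier in electronic energy above the separated molecules in the gas phase, always with the saddle point and the minima on both sides as optimised at B3LYP-D3(BJ)/def2-SVP, comes to 11.6 kcal/mol at B3LYP-D3(BJ)/def2-SVP, 18.1 kcal/mol at B3LYP/6-31G(d) and 16.4 kcal/mol at B3LYP-D3(BJ)/def2-TZVP.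

Next the two sides of the reaction. At the geometry's own level we get a reaction energy in electronic energy between the separate, relaxed molecules of the two sides at B3LYP-D3(BJ)/def2-SVP in the gas phase that comes to -9.5 kcal/mol. The second level yields a reaction energy in electronic energy between the separate, relaxed molecules of the two sides at B3LYP/6-31G(d)//B3LYP-D3(BJ)/def2-SVP in the gas phase that comes to -2.9 kcal/mol. With the third level the calculation arrives at a reaction energy in electronic energy between the separate, relaxed molecules of the two sides at B3LYP-D3(BJ)/def2-TZVP//B3LYP-D3(BJ)/def2-SVP in the gas phase that comes to -2.3 kcal/mol.

Now we set each of the other levels against the geometry's own, in the same order. Taking the second level, in electronic energy in the gas phase, the change from B3LYP-D3(BJ)/def2-SVP to B3LYP/6-31G(d)//B3LYP-D3(BJ)/def2-SVP raises the barrier, counted from the separated molecules, by 6.5 kcal/mol. And for the third level, in electronic energy in the gas phase, the change from B3LYP-D3(BJ)/def2-SVP to B3LYP-D3(BJ)/def2-TZVP//B3LYP-D3(BJ)/def2-SVP raises the barrier, counted from the separated molecules, by 4.9 kcal/mol. Outside that comparison, ωB97M-V/def2-TZVP, which benchmarks usually find more accurate, gives this step a barrier of 15.6 kcal/mol and a reaction energy of -13.3 kcal/mol on the same geometries.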